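Start with what the drawing shows. The methoxy member runs `O=[C:4]=[C:5](F)F.CO[C:3]#[CH:2]>>CO[C:3]1=[CH:2][C:4](=O)[C:5]1(F)F`. The dimethoxymethyl member keeps the partner `O=[C:4]=[C:5](F)F` and has `[CH:2]#[C:3]C(OC)OC` as its alkyne. In `O=[C:4]=[C:5](F)F`, C4 is the carbon that carries the oxygen, and C5 carries two fluorines. In each alkyne, C2 bears a hydrogen and C3 bears the varied group.

Two new bonds are drawn in each member: C5-C3 forms and C4-C2 forms. C5-C4 drops to a single bond, and the triple bond of the alkyne ends as a double bond. The product of the methoxy member, `COC1=CC(=O)C1(F)F`, holds a four-membered ring, and `COC(OC)C1=CC(=O)C1(F)F` holds one too.

What has been changed, and where does it stand? In the methoxy member an oxygen is bonded straight to C3. In the dimethoxymethyl member a carbon is bonded to C3, and that carbon carries two methoxy groups. Either way the change sits on an atom that gains a bond, while C2, C4 and C5 carry the same groups in both members. Two matters stay open. What does the change do to the barrier, and what does it do to each new bond at the transition state?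

The barrier comes now. Throughout, energies are given in electronic energy at ωB97M-V/def2-TZVP//B3LYP-D3(BJ)/def2-SVP in the gas phase and a barrier is counted from the separated molecules, unless something else is named. In the calculation, going from the methoxy member to the dimethoxymethyl member raises the barrier in electronic energy above the separated molecules at ωB97M-V/def2-TZVP//B3LYP-D3(BJ)/def2-SVP in the gas phase by 4.4 kcal/mol, from 2.9 kcal/mol to 7.3 kcal/mol.

The varied group stands on C3. The new bond at that atom, C5-C3, is the one to look at next. How long is it in each member? C5-C3 at the transition state of the dimethoxymethyl member, 2.77 Å, is shorter than that bond at the transition state of the methoxy member, 3.01 Å. By bond order is meant the Wiberg bond order in the IAO basis, at B3LYP-D3(BJ)/def2-SVP. On that measure, how far has this bond come? C5-C3 has made 3% of its change in bond order at the transition state of the methoxy member, while C5-C3 has made 8% of its change in bond order at the transition state of the dimethoxymethyl member.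

The other new bond joins C2, the carbon with the hydrogen, to C4. What are its length and its progress in the two members? C4-C2 at the transition state of the methoxy member, 2.11 Å, is longer than that bond at the transition state of the dimethoxymethyl member, 1.98 Å. The share of its change in bond order that C4-C2 has made at the transition state of the dimethoxymethyl member, 33%, is larger than that at the transition state of the methoxy member, 25%.

Inside each member, which of the two bonds is further along? At the transition state of the methoxy member, C5-C3 is less advanced than C4-C2, and at the transition state of the dimethoxymethyl member, C5-C3 is less advanced than C4-C2. And where on the path do the transition states stand? The transition state is early in both members.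

Where does the step end? The reaction energy in electronic energy between the separate, relaxed molecules of the two sides at ωB97M-V/def2-TZVP//B3LYP-D3(BJ)/def2-SVP in the gas phase for the dimethoxymethyl member, -73.9 kcal/mol, is higher than that for the methoxy member, -86.1 kcal/mol. For a second reading of the pair, the barrier in electronic energy above the separated molecules at B3LYP-D3(BJ)/def2-SVP in the gas phase for the dimethoxymethyl member, 2.0 kcal/mol, is higher than that for the methoxy member, -2.3 kcal/mol.

Does the barrier go with the C4-C2 distance at the transition state?

In this pair the lower barrier in electronic energy above the separated molecules at ωB97M-V/def2-TZVP//B3LYP-D3(BJ)/def2-SVP in the gas phase goes with the longer C4-C2 distance at the transition state.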